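`CC[CH:2]=[N+:1]=[N-:3].c1cc([C:4]#[CH:9])co1`

Student: How do I follow this reaction from the two starting molecules to the new ring, and where on the way does the transition state lie?

Tutor: Start with the ring of five atoms in which the bonds change: C2, N1, N3, C9 and C4, closed on itself. Here is the reaction as drawn, with those atoms labelled: `CC[CH:2]=[N+:1]=[N-:3].c1cc([C:4]#[CH:9])co1>>CC[C@@H:2]1[N:1]=[N:3][CH:9]=[C:4]1c1ccoc1`. The step drawn here, read from left to right, is a 1,3-dipolar cycloaddition of a diazo compound to an alkyne.

Now read the two partners one at a time. The diazo compound is `CC[CH:2]=[N+:1]=[N-:3]`. Its chain of three atoms runs C2, N1, N3: C2 carries an ethyl group and one hydrogen, N1 in the middle bears the formal positive charge, and N3 at the end of the chain bears the formal negative charge. The alkyne is `c1cc([C:4]#[CH:9])co1`. C4 carries the furan ring, C9 carries a hydrogen, and these two atoms are joined by the triple bond.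

Next, hold those two against the drawn ring, `CC[C@@H:2]1[N:1]=[N:3][CH:9]=[C:4]1c1ccoc1`. Two bonds form: C2-C4 and N3-C9. These two new bonds close the ring. C2-N1 drops to a single bond, and C4-C9 is drawn as a double bond in the ring. The ethyl group stays on C2, the furan ring stays on C4, and C9 keeps its hydrogen.

Two conventions come with the numbers. Energies are given in electronic energy at B3LYP-D3(BJ)/def2-SVP in the gas phase and a barrier is counted from the complex of the two partners, unless something else is named. The bond orders are of Wiberg's kind, in the IAO basis and the charges are IAO charges. The path runs in one stage.

Now walk along the path from the reactant end. Take the pairs that are to bond, C2 with C4 and N3 with C9: the point at 1% of the stretch of the path in which the bonds change has an electronic energy at B3LYP-D3(BJ)/def2-SVP in the gas phase of 9.3 kcal/mol above the complex of the two partners, with 2.65 Å for C2-C4 (bond order 0.06), 2.59 Å for N3-C9 (0.06).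

How high is the barrier on this path? It comes out as a barrier of 16.6 kcal/mol above the complex of the two partners, in electronic energy at B3LYP-D3(BJ)/def2-SVP in the gas phase, with a barrier of 18.5 kcal/mol above the complex of the two partners, in electronic energy at ωB97M-V/def2-TZVP//B3LYP-D3(BJ)/def2-SVP in the gas phase beside it.

Where does the transition state lie? The transition state lies at 32% of the stretch of the path in which the bonds change.

How far have the forming bonds come there, by bond order? The two forming bonds have made 26% of their change in bond order at the transition state, on average: by that measure (under 40% early, over 60% late) it is early; where it lies on the way, in per cent of the stretch, is another measure.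

Look once more at C2 with C4 and N3 with C9, now at the saddle point: the point at 32% of the stretch of the path in which the bonds change has an electronic energy at B3LYP-D3(BJ)/def2-SVP in the gas phase of 16.6 kcal/mol above the complex of the two partners, with 2.28 Å for C2-C4 (bond order 0.28), 2.28 Å for N3-C9 (0.28).

The path goes on beyond the point at 32% of that stretch: the energy there is still 68.5 kcal/mol above the minimum at the product end of the path. The calculation gives a reaction energy of -51.9 kcal/mol between the minima at the two ends of the path, in electronic energy at B3LYP-D3(BJ)/def2-SVP in the gas phase.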